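The forecaster could see the structures, the bonds that change, the level and the medium, but it could see no number of the calculation. The step as drawn is `O=C1CC[N+:1](=[CH2:5])[N-:6]1.CCOC[C:9]#[CH:3]>>CCOC[C:9]1=[CH:3][N:6]2C(=O)CC[N:1]2[CH2:5]1`. As drawn, from left to right, this step is a 1,3-dipolar cycloaddition of an azomethine imine to an alkyne. Partner A is `[CH2:5]=[N+:1]1CCC(=O)[N-:6]1`, which bears N1, C5 and N6, and partner B is `[CH:3]#[C:9]COCC`, which bears C3 and C9. Two bonds form, C5-C9 and N6-C3, while C5-N1 drops to a single bond and C9-C3 drops to a double bond.

What should the saddle point look like? The forecaster reasoned that the strongly polarized dipole would give two unequal forming bonds. It reasoned that C5 was the most reactive site and should engage the alkyne first. C5-C9 should then be the shorter of the two forming bonds. N6 was thought to be amide-like, and N6-C3 should trail well behind. The forecaster pictured both forming bonds still beyond their final lengths with the alkyne already partly bent and the dipole partly pyramidalized. Such a saddle point should stand central on the path.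

How high should the climb be? The forecaster expected the bending of the alkyne at both ends to cost energy, and it expected the dipole to lose conjugation. The forecaster reasoned that with no catalyst present the barrier would have to pay those costs unaided.

How many stages does the path have? In the calculation, the path runs in one stage, and the saddle point has a single imaginary frequency of 398i cm-1.

How long are the forming bonds there? The optimised structure has C5-C9 at 2.20 Å at the transition state. The forecast of 2.20 Å for C5-C9 was exactly right, which counts as a hit. The other contact measures N6-C3 at 2.23 Å. The forecast of 2.42 Å for N6-C3 was 0.19 Å too long. The closed ring has C5-C9 at 1.52 Å at the product end of the path and N6-C3 at 1.39 Å.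

How far has the path come at the saddle point? By bond order is meant the Wiberg bond order in the IAO basis, by charge the IAO charge, at B3LYP-D3(BJ)/def2-SVP. The forming bonds carry a C5-C9 bond order of 0.33 at the transition state and an N6-C3 bond order of 0.28. Of the bonds already present, the structure shows a C5-N1 bond order of 1.40 and a C9-C3 bond order of 2.50. C5-C9 has covered 32% of the way to its product bond order, and N6-C3 has covered 25% of the way to its product bond order. On average the two forming bonds stand at 29% of their change in bond order. In the imaginary mode, C5-C9 makes up 70% of the stretching of the two forming bonds in the imaginary mode, and N6-C3 makes up 30% of the stretching of the two forming bonds in the imaginary mode. The saddle point has a synchronicity of 0.88 at the transition state. The blind forecast that the transition state would be central does not hold: the saddle point is early.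

What do the two partners spend at that point, and what do they get back? Unless the sentence names something else, read every energy as electronic energy at B3LYP-D3(BJ)/def2-TZVP on geometries from B3LYP-D3(BJ)/def2-SVP in the gas phase and every barrier as measured from the complex of the two partners. The electronic distortion energy of partner B at B3LYP-D3(BJ)/def2-SVP in the gas phase, 9.5 kcal/mol, is smaller than that of partner A, 11.7 kcal/mol. Opposite those costs stands an electronic interaction energy of -17.6 kcal/mol between the two distorted partners at the transition state at B3LYP-D3(BJ)/def2-SVP in the gas phase.

Which orbital pair lies closer? The gap from the HOMO of partner B to the LUMO of partner A at B3LYP-D3(BJ)/def2-SVP, 5.6 eV, is smaller than the gap from the HOMO of partner A to the LUMO of partner B at B3LYP-D3(BJ)/def2-SVP, 6.8 eV.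

How much charge crosses between the partners? Partner A has given up 0.03 e of charge at the transition state, and partner B has taken up 0.03 e of charge at the transition state.

What energy separates the two ends of the path? The calculation yields a reaction energy of -45.3 kcal/mol between the minima at the two ends of the path, in electronic energy at B3LYP-D3(BJ)/def2-TZVP//B3LYP-D3(BJ)/def2-SVP in the gas phase.

And the climb to the saddle point? With the saddle point and the minima on both sides kept as optimised at B3LYP-D3(BJ)/def2-SVP, the barrier in electronic energy above the complex of the two partners in the gas phase comes to 14.4 kcal/mol at B3LYP-D3(BJ)/def2-SVP, 13.8 kcal/mol at PBE0-D3(BJ)/def2-TZVP, 16.3 kcal/mol at ωB97X-D/def2-SVP, 18.6 kcal/mol at ωB97X-D/def2-TZVP and 16.6 kcal/mol at B3LYP-D3(BJ)/def2-TZVP. The blind forecast of 17.0 kcal/mol for the barrier in electronic energy above the complex of the two partners at B3LYP-D3(BJ)/def2-TZVP//B3LYP-D3(BJ)/def2-SVP in the gas phase was 0.4 kcal/mol too high, which counts as a hit.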